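`Fc1c(F)c(F)c([C@H:6]2[CH:3]=[CH:5][O:8]2)c(F)c1F>>Fc1c(F)c(F)c(/[CH:6]=[CH:3]/[CH:5]=[O:8])c(F)c1F`

`C[Si](C)(C)[C@H:6]1[CH:3]=[CH:5][O:8]1>>C[Si](C)(C)/[CH:6]=[CH:3]/[CH:5]=[O:8]`

One class holds both reactions shown: taken from left to right as drawn, either one is a four-electron ring opening of a 2H-oxete.

The core is identical in the pentafluorophenyl member and the trimethylsilyl member: each left-hand side is one molecule with a four-membered ring, running O8, C5, C3, C6 and back to O8, and each right-hand side is one open-chain molecule with C6, C3, C5, O8 in a row. On the left, C3 and C5 share the ring's double bond, O8 is singly bonded to both C5 and C6, and C6 is a ring carbon with four single bonds, drawn as a stereocentre. On the right, C5 is an aldehyde carbon and the C3-C6 double bond is drawn trans. Bond changes, the same for both members: O8-C6 breaks, and that opens the ring. C5-C3 drops to a single bond. C3-C6 rises to a double bond. O8-C5 rises to a double bond.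

The one change between the members is the group on C6. The pentafluorophenyl member has a benzene ring with five fluorines there, bonded to C6 through a ring carbon. The trimethylsilyl member has a silicon with three methyl groups, bonded to C6 through the silicon. On the left-hand side the group sits directly on C6, one of the atoms whose bonds change, and C6 is bonded to O8 and C3. On the right-hand side it sits on C6 again, now a carbon of the C3-C6 double bond, at the opposite end of the chain from O8.

Two reaction energies within 1.0 kcal/mol of each other are too close to call; otherwise the more negative one is named as the lower; gas phase and electronic energy are common to the four reaction energies; reactants and products keep the structures optimised at B3LYP-D3(BJ)/def2-SVP, at whichever level their energy is computed; both reaction energies are defined alike: the difference between the reactant and the product, each at its lowest located minimum, with the left-hand side subtracted.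

At B3LYP-D3(BJ)/def2-SVP the reaction energy of the pentafluorophenyl member is -34.2 kcal/mol and that of the trimethylsilyl member -30.5 kcal/mol; the difference comes to 3.7 kcal/mol, and the lower value belongs to the pentafluorophenyl member.

The reaction energies at B3LYP-D3(BJ)/def2-TZVP are -35.5 kcal/mol (the pentafluorophenyl member) and -32.6 kcal/mol (the trimethylsilyl member): the pentafluorophenyl member is lower in reaction energy by 2.9 kcal/mol.

On paper, the trimethylsilyl member's reaction forwards and the pentafluorophenyl member's backwards add up to an exchange, whose energy is the trimethylsilyl member's reaction energy less the pentafluorophenyl member's.

Between B3LYP-D3(BJ)/def2-SVP and B3LYP-D3(BJ)/def2-TZVP the shifts in reaction energy are -1.3 kcal/mol for the pentafluorophenyl member, -2.1 kcal/mol for the trimethylsilyl member; with its sign, the difference is +3.7 kcal/mol before and +2.9 kcal/mol after the change, 0.8 kcal/mol apart.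

The count for this class covers 368 pairs built from 264 reactions: signs aside, the median is 0.9 kcal/mol for a reaction energy's shift and 0.6 kcal/mol for a difference's change, and 1.2 kcal/mol bounds the change in eight pairs out of ten; a lower member can be named at B3LYP-D3(BJ)/def2-SVP in 303 pairs: at B3LYP-D3(BJ)/def2-TZVP the same member is lower in 286, the other in none, and the call is too close in 17; that count includes this pair.

If a further pair from the class is to be judged, the difference at B3LYP-D3(BJ)/def2-SVP is kept as the estimate at B3LYP-D3(BJ)/def2-TZVP, with 1.2 kcal/mol either way covering eight cases out of ten; the lower member stays the lower in 286 of 303 pairs that can be ranked; for a single reaction energy the median shift is 0.9 kcal/mol, above the difference's 0.6 kcal/mol yet under two times that; agreement between the two settings is counted; the accuracy of either level is a separate matter.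

In this pair the difference changes by 0.8 kcal/mol, within the rule's 1.2 kcal/mol; the pentafluorophenyl member stays the lower member, at B3LYP-D3(BJ)/def2-SVP and at B3LYP-D3(BJ)/def2-TZVP.

How often such an estimate holds was counted on some computed cases of the class; for further cases it may hold less often.

For steps of this kind the more reliable ωB97M-V/def2-TZVP puts the reaction energy about 5 kcal/mol higher than B3LYP-D3(BJ)/def2-TZVP does.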